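The groups at the reacting atoms can be read from the reaction as drawn: `O=C[C:9]#[N+:7][S-:2].CC[C:5]#[C:8]C(=O)OC>>CC[c:5]1[s:2][n:7][c:9](C=O)[c:8]1C(=O)OC`. As drawn, from left to right, this step is a 1,3-dipolar cycloaddition of a nitrile sulfide to an alkyne. In the nitrile sulfide, the three reacting atoms form a chain, C9, N7 and S2. C9 is joined to N7 by a triple bond and carries a formyl group as its one substituent. N7 bears the formal positive charge and is bonded to S2, a terminal sulfur with the formal negative charge and no substituent. The alkyne is unsymmetrical. Its triple bond runs between C5 and C8; C5 carries an ethyl group, and C8 carries a methyl ester group, attached through the ester's carbonyl carbon. Neither alkyne carbon bears a hydrogen. The drawing pairs the ends of the two molecules in one specific way: C9, with the formyl group, meets C8, with the ester group, and S2 meets C5, with the ethyl group. Two bonds form, C9-C8 and S2-C5. C9, C8 and C5 each go from two bonded neighbours to three, and S2 goes from one to two. C9-N7, triple as drawn, drops to a double bond in a Kekulé drawing of the product, and C8-C5 does likewise. The formyl and ester carbonyl groups appear unchanged on both sides of the reaction. New in the product is a five-membered ring with sulfur and nitrogen as neighbours and no formal charges; C9 and C8 hold the formyl and ester groups side by side, and C5 holds the ethyl group beside sulfur. Gas phase, electronic energies, barriers from the separated molecules; the geometries come from B3LYP-D3(BJ)/def2-SVP. This step's barrier is 8.2 kcal/mol at M06-2X/def2-TZVP and 6.8 kcal/mol at ωB97M-V/def2-TZVP: it moves by -1.4 kcal/mol. Over 298 steps of the class, computed alike, that change has a median of -1.8 kcal/mol; its middle eight tenths run from -2.5 kcal/mol to -1.2 kcal/mol: this step lies inside that span. The barrier at M06-2X/def2-TZVP with the class's median added came within 0.7 kcal/mol of the barrier at ωB97M-V/def2-TZVP in eight of ten or more of these steps: allow for as much on a next step of the class. On this step itself 8.2 kcal/mol with the median added gives 6.4 kcal/mol, 0.4 kcal/mol from the 6.8 kcal/mol at ωB97M-V/def2-TZVP: within that allowance.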